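`C[C:2](O)([CH:8]=O)[C:1](N)=[O:7]`

Student: How far does the barrier of this rearrangement move when I change the level of theory?

Tutor: Look at the ring of atoms in which the bonds change, before any energy. At the saddle point the reacting atoms C2, C1, O7 and C8 form a ring of four. The reactant is `C[C:2](O)([CH:8]=O)[C:1](N)=[O:7]`. In it C2 carries a methyl group, a hydroxyl group, the formyl carbon C8 and the amide carbon C1, and C1 is doubly bonded to O7. The product is `C/[C:2](O)=[C:1](/N)[O:7][CH:8]=O`. Comparing the two drawings tells you what has to happen. C2-C8 breaks, and C8-O7 forms, so the formyl group leaves carbon and ends up on the amide oxygen. C2-C1 rises to a double bond, and C1-O7 drops to a single bond. The whole step reads `C[C:2](O)([CH:8]=O)[C:1](N)=[O:7]>>C/[C:2](O)=[C:1](/N)[O:7][CH:8]=O`.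

Now the questions. How high is the climb to that four-membered arrangement, and what does each level make of it? The saddle point and the minima on both sides of it were optimised once, at B3LYP-D3(BJ)/def2-SVP, and each other level is a single point on those structures. One convention must be stated: barriers are counted from the minimum at the reactant end of the path; unless something else is named they are given in electronic energy, in the gas phase, at B3LYP-D3(BJ)/def2-SVP. At the level of the geometries the calculation gives a 47.2 kcal/mol barrier in electronic energy above the minimum at the reactant end of the path at B3LYP-D3(BJ)/def2-SVP in the gas phase. For the same step it gives a 19.5 kcal/mol reaction energy in electronic energy between the minima at the two ends of the path at B3LYP-D3(BJ)/def2-SVP in the gas phase.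

Take the second level next. The calculation gives a 49.3 kcal/mol barrier in electronic energy above the minimum at the reactant end of the path at M06-2X/def2-TZVP//B3LYP-D3(BJ)/def2-SVP in the gas phase. As for the shift, set against B3LYP-D3(BJ)/def2-SVP, M06-2X/def2-TZVP//B3LYP-D3(BJ)/def2-SVP raises the barrier, counted from the minimum at the reactant end of the path, by 2.1 kcal/mol, both in electronic energy in the gas phase. The end points are separated here by a 17.9 kcal/mol reaction energy in electronic energy between the minima at the two ends of the path at M06-2X/def2-TZVP//B3LYP-D3(BJ)/def2-SVP in the gas phase.

Then the third level. Here the calculation gives a 49.7 kcal/mol barrier in electronic energy above the minimum at the reactant end of the path at ωB97M-V/def2-TZVP//B3LYP-D3(BJ)/def2-SVP in the gas phase. With it goes a 20.2 kcal/mol reaction energy in electronic energy between the minima at the two ends of the path at ωB97M-V/def2-TZVP//B3LYP-D3(BJ)/def2-SVP in the gas phase. As for the shift, set against B3LYP-D3(BJ)/def2-SVP, ωB97M-V/def2-TZVP//B3LYP-D3(BJ)/def2-SVP raises the barrier, counted from the minimum at the reactant end of the path, by 2.4 kcal/mol, both in electronic energy in the gas phase.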